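What has to change to get from one side of `C[C:1](=[S:9])[O:3][c:6]1cccc(-c2ccc([N+](=O)[O-])cc2)c1>>C[C:1]([S:9][c:6]1cccc(-c2ccc([N+](=O)[O-])cc2)c1)=[O:3]` to the other?

C6-S9 has to form and C6-O3 has to break. The step drawn here, read from left to right, is a 1,3 shift of an aryl group from oxygen to sulfur in O-aryl thiono compounds. The molecule on the left is a thiono ester: C1 carries a methyl group, a double bond to S9 and a single bond to O3. There S9 is terminal, bonded to C1 alone, while O3 has two partners, C1 and C6. The molecule on the right is a thioester: C1 carries its methyl group, a double bond to O3 and a single bond to S9. Here O3 is the terminal atom, and S9 has the two partners, C1 and C6. Between the two sides, O3-C1 rises to a double bond and C1-S9 drops to a single bond. Each side is one neutral molecule made of the same atoms, with no second reactant and no fragment split off. C6 is a carbon of a benzene ring and bears no hydrogen: its partners are two ring carbons and O3 on the left, two ring carbons and S9 on the right. One of the two positions meta to C6 holds the single bond to a second benzene ring. Para to that bond, the second ring carries a nitro group, drawn with a positive nitrogen and a negative oxygen.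

Both levels are run on one set of geometries, from B3LYP-D3(BJ)/def2-SVP; the comparison is of electronic energies in the gas phase; reaction energies are differences between the reactant and the product, each at its lowest located minimum. The reaction energy of this step is -11.4 kcal/mol at M06-2X/def2-TZVP, -12.6 kcal/mol at ωB97M-V/def2-TZVP: the reaction energy shifts by -1.2 kcal/mol. For this class (253 counted steps), the shift has its median at -1.2 kcal/mol; -1.5 kcal/mol to -1.1 kcal/mol holds eight of ten; this step, one of those counted, lies inside that span. For a further step of this class, take 1.2 kcal/mol off its reaction energy at M06-2X/def2-TZVP to estimate the one at ωB97M-V/def2-TZVP, give or take 0.3 kcal/mol, that span's farthest reach from its median; such a margin covers the move from one level to the other and says nothing of the error left at the second. On this step -11.4 kcal/mol less 1.2 kcal/mol gives -12.6 kcal/mol, which is the value computed at ωB97M-V/def2-TZVP to the tenth; taken over unchanged, the value at M06-2X/def2-TZVP would lie 1.2 kcal/mol from the one at ωB97M-V/def2-TZVP.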